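The tert-butyl member: `CC(C)(C)C1([S@@H+:3][SiH2-:5])CC1>>CC(C)(C)C1([S:3][SiH3:5])CC1`. The cyclobutyl member: `C1CC(C2([S@H+:3][SiH2-:5])CC2)C1>>C1CC(C2([S:3][SiH3:5])CC2)C1`.

Each of the two reactions drawn here, read from left to right, is a shift of a hydrogen from sulfur to silicon in the Lewis adduct of a silylene with a single thiol molecule, the second half of the insertion into the S-H bond, computed in the gas phase.

The single change: the tert-butyl member has a tert-butyl group where the cyclobutyl member has a cyclobutyl group, a four-membered carbon ring joined through one of its ring atoms. Everything else is shared. Each reactant is built on a three-membered cyclopropane ring, and one ring carbon carries both the changed group and the sulfur S3. S3 bears H3 and the silicon Si5 and has a formal positive charge; Si5, with two hydrogens of its own, has a formal negative charge. In both reactions the Si5-H3 bond forms and the S3-H3 bond breaks. The changed group stands one atom away from S3, on a ring carbon that keeps all its bonds. Each product is neutral: S3 links the cyclopropane carbon to a silyl group, Si5 now with three hydrogens, and neither atom has a formal charge.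

No structure is optimised anew for the other kind of energy: geometries and harmonic frequencies are those of B3LYP-D3(BJ)/def2-SVP; a gap is called only where it is larger than 1.0 kcal/mol; every barrier below is computed at B3LYP-D3(BJ)/def2-SVP in the gas phase; either member's barrier starts from the reactant at its lowest located minimum; the free energies are for 298.15 K, each molecule taken as an ideal gas at 1 atm. The barriers in electronic energy are 17.5 kcal/mol for the tert-butyl member and 15.9 kcal/mol for the cyclobutyl member; between the two lies a gap of 1.6 kcal/mol, the cyclobutyl member being the lower. The tert-butyl member's barrier stands at 15.2 kcal/mol and the cyclobutyl member's at 13.7 kcal/mol in free energy; between the two lies a gap of 1.5 kcal/mol, the cyclobutyl member being the lower. Going from electronic energy to free energy, the barrier of the tert-butyl member moves by -2.3 kcal/mol, that of the cyclobutyl member by -2.2 kcal/mol; with its sign, as the cyclobutyl member's barrier less the tert-butyl member's, the gap reads -1.6 kcal/mol and then -1.5 kcal/mol: a move of 0.1 kcal/mol. Over 123 counted pairs, made of 117 reactions of this class, a gap moves by 0.4 kcal/mol in the median where a barrier moves by 2.3 kcal/mol (sizes alone), and by 0.9 kcal/mol or less in eight pairs of ten; taken over the 50 pairs whose gap is called in electronic energy: the same order in free energy in 41, the other order in none, too close to call in 9; this pair is one of those counted. Where a further pair of the class comes in, carry the gap over from electronic energy to free energy unchanged and allow 0.9 kcal/mol, which covers eight cases of ten; the barriers themselves move at least twice as far: 2.3 kcal/mol in the median against 0.4 kcal/mol; what is counted is what the change of the kind of energy does to a pair's gap, not the error of the harmonic treatment. This pair's own move of the gap, 0.1 kcal/mol, lies within the 0.9 kcal/mol that covers eight cases of ten; the cyclobutyl member has the lower barrier in electronic energy and in free energy alike: the order holds.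

How often such an estimate holds was counted on some computed cases of the class; for further cases it may hold less often.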